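The forecaster saw the two drawn structures, the list of bonds that change, the method and the medium. It saw no energy, no distance and no bond order from the calculation.

What do the structures say? The reactant `C[C:4](C)=[N:7][CH:8]=[C:1]=N` is an open chain. C4 carries two methyl groups and is doubly bonded to N7. N7 is singly bonded to C8, and C8 is doubly bonded to C1, which carries a terminal nitrogen through another double bond. In the product `[H]/N=[C:1]1/[CH:8]=[N:7][C:4]1(C)C` the atoms C4, N7, C8 and C1 make up a ring of four. C4-C1 forms. C4-N7 drops to a single bond, C8-N7 rises to a double bond, and C8-C1 drops to a single bond. The nitrogen on C1 stays outside the ring, and the two methyl groups end on a saturated ring carbon.

What kind of step did this look like? The forecaster pictured an electrocyclic closure of the four-atom chain, in which the two ends would have to rotate until the lobes on C4 and C1 could overlap.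

Where on the path would the saddle point lie? The forecaster reasoned that the small ring and the lost conjugation should place the product above the reactant. It reasoned that the transition state should therefore look like the product, with the ring close to shut and the two ends already near each other.

How high would the climb be? The forecaster thought that the paired methyl groups on C4 would ease the closure somewhat, and that C1 could bend toward C4 while keeping its outer imine intact. It reasoned that these helps would be outweighed by the cost of making the small ring, and that the nitrogen atoms would lend the cyclic array little support.

Now the calculation. On the course of the reaction, the path runs in one stage. The calculation gives a C4-C1 distance of 2.19 Å at the transition state, and at the far side a C4-C1 distance of 1.56 Å at the product end of the path.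

How far have the bonds changed at the saddle point? A word on the measures: the bond orders are of Wiberg's kind, in the IAO basis and the charges are IAO charges. The calculation gives a C4-C1 bond order of 0.41 at the transition state, and C4-C1 stands at 41% of its change in bond order. Around the ring it gives a C4-N7 bond order of 1.32, a C8-N7 bond order of 1.55 and a C8-C1 bond order of 1.29.

For the energies a convention is needed: unless something else is named, an energy here is an electronic energy at B3LYP-D3(BJ)/def2-SVP in the gas phase, and a barrier is counted from the minimum at the reactant end of the path. The calculation gives a 35.2 kcal/mol barrier in electronic energy above the minimum at the reactant end of the path at B3LYP-D3(BJ)/def2-SVP in the gas phase. For the two ends it gives a reaction energy of 0.1 kcal/mol in electronic energy between the minima at the two ends of the path at B3LYP-D3(BJ)/def2-SVP in the gas phase.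

Then the verdicts, one by one. On the height of the climb, the blind forecast of 36.0 kcal/mol for the barrier in electronic energy above the minimum at the reactant end of the path at B3LYP-D3(BJ)/def2-SVP in the gas phase came out 0.8 kcal/mol too high, which counts as a hit. On the length of the new bond, the blind forecast of 2.12 Å for C4-C1 at the transition state came out 0.07 Å too short, which counts as a hit. On the place of the saddle point along the path, the blind forecast that the transition state would be late does not hold: the saddle point is central. On the same geometries ωB97M-V/def2-TZVP gives this step a reaction energy of -4.8 kcal/mol. Whether the step is uphill or downhill therefore depends on the level.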